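What exactly changes when this nitrile sulfide meets this ketone, and how high is the barrier of the step?

Let us begin with the groups on the reacting atoms, which the drawing gives us directly. The reaction as drawn is `[CH:2]#[N+:3][S-:7].c1ccc([C:8](c2ncco2)=[O:6])cc1>>c1ccc([C@@:8]2(c3ncco3)[CH:2]=[N:3][S:7][O:6]2)cc1`. The left-hand partner is a chain of three atoms: C2 bears one hydrogen and a triple bond to N3, N3 carries the formal positive charge, and S7, bonded to N3, carries the formal negative charge. In the ketone, C8 is the carbonyl carbon, double-bonded to O6. C8 bears two rings and no hydrogen. One ring is an unsubstituted phenyl ring. The other is an oxazole ring, attached through the ring carbon that lies between its nitrogen and its oxygen.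

As drawn, from left to right, this step is a 1,3-dipolar cycloaddition of a nitrile sulfide to a carbonyl group. This way round is one of two ways in which these two partners could add; calculation alone does not settle which way such partners take in an experiment.

Two bonds form in this step. C2-C8 joins the hydrogen-bearing carbon of the chain to the carbonyl carbon, and S7-O6 joins the sulfur to the carbonyl oxygen. C2-N3 drops to a double bond, and C8-O6 drops to a single bond. New in the product is a five-membered ring of C8, C2, N3, S7 and O6, with no formal charge left on N3 or S7. C8 is now a stereocentre, drawn as one configuration, bearing the phenyl ring, the oxazole ring, C2 and O6, and S7 stands between N3 and O6.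

Electronic energies in the gas phase, barriers from the separated molecules; both levels on geometries from B3LYP-D3(BJ)/def2-SVP. Between B3LYP-D3(BJ)/def2-SVP and B3LYP-D3(BJ)/def2-TZVP this step's barrier moves by +2.0 kcal/mol: from 13.9 kcal/mol to 15.9 kcal/mol. Eight of ten of the 52 steps of its class computed alike show a move between +2.4 kcal/mol and +4.2 kcal/mol, with a median of +3.3 kcal/mol: this step lies under the lower end of that span. For a next step of this class computed alike, add the class's median to its barrier at B3LYP-D3(BJ)/def2-SVP and allow 0.9 kcal/mol either way for the barrier at B3LYP-D3(BJ)/def2-TZVP: among the steps counted the allowance covered eight of ten or more. This step's own barriers, 13.9 kcal/mol at B3LYP-D3(BJ)/def2-SVP and 15.9 kcal/mol at B3LYP-D3(BJ)/def2-TZVP, differ by 2.0 kcal/mol; the sum with the median, 17.2 kcal/mol, is 1.3 kcal/mol off, outside the allowance. The 52 steps counted do not include this step.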